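`c1ccc([C:8]#[C:2][CH2:6][O:3][S:9]c2ccccc2)cc1`

Let us start with what is attached to the reacting atoms. A phenyl group stands on C8 and a second phenyl group on S9, while C6 is a methylene carbon bound to C2 and to O3. Both phenyl groups keep their places on C8 and S9 across the arrow. We write the step out on the board: `c1ccc([C:8]#[C:2][CH2:6][O:3][S:9]c2ccccc2)cc1>>c1ccc([C:8](=[C:2]=[CH2:6])[S@:9](c2ccccc2)=[O:3])cc1`. The step drawn here, read from left to right, is a [2,3]-sigmatropic rearrangement of a propargylic sulfenate to an allenyl sulfoxide. Reading the two sides, C8-S9 forms and C6-O3 breaks. C2-C6 rises to a double bond, C2-C8 drops from a triple to a double bond, and O3-S9 rises to a double bond.

From these structures one would expect a single cyclic array of five atoms to carry all of the change in one stage, with one transition state and no intermediate. The forecaster reasoned that a cyclic process should break C6-O3 and form C8-S9 in step, with neither bond ahead of the other. The forecaster thought the sulfoxide much more stable than the sulfenate, so it expected a clearly downhill step. That step should pull the transition state toward the reactant side. The forecaster argued that a five-atom cycle could not be very early, so it concluded that the transition state would be central. The forecaster also guessed a height for the barrier.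

Now we walk the path from the reactant end. The level is B3LYP-D3(BJ)/def2-SVP in the gas phase, the energies are given in electronic energy and a barrier is counted from the minimum at the reactant end of the path, unless something else is named. The bond orders are of Wiberg's kind, in the IAO basis and the charges are IAO charges. We keep our eyes on C8-S9 and C6-O3 here: once 2% of the stretch of the path in which the bonds change lies behind, the electronic energy at B3LYP-D3(BJ)/def2-SVP in the gas phase has come to 9.8 kcal/mol above the minimum at the reactant end of the path; C8-S9 measures 2.82 Å (bond order 0.04), C6-O3 measures 1.48 Å (0.87).

How many stages does the path pass through? The blind forecast that the path would run in one stage holds: along the path the bonds change in one stage.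

Where does the transition state lie? 40% of the stretch of the path in which the bonds change lies before the transition state. The blind forecast that the transition state would be central holds: at the transition state the two forming and breaking bonds stand, on average, at 53% of their change in bond order; under 40% counts as early and over 60% as late, so it is central; the per cent of the stretch measures something else, the place on the way.

In what sequence do C8-S9 and C6-O3 change? The blind forecast that the two bonds would change together along the path does not hold: along the path C8-S9 lags behind C6-O3. On the board we mark both bonds: C6-O3 reaches half of its change at 29% of the stretch of the path in which the bonds change, and C8-S9 reaches half of its change at 49% of that stretch. At the transition state, C8-S9 is less advanced than C6-O3.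

How high is the barrier? We have a 24.4 kcal/mol barrier above the minimum at the reactant end of the path, in electronic energy at ωB97M-V/def2-TZVP//B3LYP-D3(BJ)/def2-SVP in the gas phase. Right beside it stands a 22.2 kcal/mol barrier above the minimum at the reactant end of the path, in electronic energy at B3LYP-D3(BJ)/def2-SVP in the gas phase. The blind forecast of 17.0 kcal/mol for the barrier in electronic energy above the minimum at the reactant end of the path at B3LYP-D3(BJ)/def2-SVP in the gas phase proved 5.2 kcal/mol too low.

We return to C8-S9 and C6-O3 beyond the barrier: once 99% of the stretch of the path in which the bonds change lies behind, the electronic energy at B3LYP-D3(BJ)/def2-SVP in the gas phase has come to 13.0 kcal/mol above the minimum at the reactant end of the path; C8-S9 measures 1.93 Å (bond order 0.69), C6-O3 measures 3.04 Å (0.03). The point at 99% of that stretch is not the path's end: its energy stands 2.6 kcal/mol above the minimum at the product end of the path. The calculation gives a reaction energy that comes to 10.4 kcal/mol between the minima at the two ends of the path, in electronic energy at B3LYP-D3(BJ)/def2-SVP in the gas phase. Oxidised sulfur needs a larger basis than def2-SVP. This step's reaction energy is better taken from ωB97M-V/def2-TZVP, which on the same geometries gives +1.3 kcal/mol. By experiment this kind of rearrangement runs downhill, even where a calculation makes it uphill: in solution, propargylic sulfenates as a rule turn wholly into the allenyl sulfoxides.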